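Look at the reactant, `C[C:1](=O)[O:4]C[CH:9]=[C:5](C)C`, and ask what sits on the atoms that will react. C1 is the carbonyl carbon of an acetate ester: it carries a methyl group, the carbonyl oxygen and the ester oxygen O4. O4 is joined through a methylene group to C9, an alkene carbon with one hydrogen. C9 is double-bonded to C5, and C5 bears two methyl groups.

Now set the product beside it: `C[C:1](=O)[C:5](C)(C)[C@H:9]1C[O:4]1`. What has to change? C1-O4 breaks, C1-C5 forms, and C9-O4 forms. In the product the acetyl group sits on C5, which has four carbon neighbours. O4, C9 and the methylene carbon make a three-membered ring, an epoxide. The bond C5-C9 drops to a single bond. The four reacting atoms C1, O4, C9 and C5 form a ring of four at the transition state.

What would you guess from the drawings alone? A forecaster who saw only the structures reasoned that three bonds changing at once in an arrangement of small rings should make the barrier very high. The forecaster thought the two methyl groups on C5 would keep the incoming acyl carbon at a distance, so that the new carbon-carbon bond should be long at the transition state. The forecaster argued that stretching the ester carbon-oxygen bond would cost less than pressing C1 against C5. It therefore expected C1-O4 to be further along than C1-C5.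

How long are the three bonds at the saddle point? The calculation gives 1.95 Å for C1-C5 and 2.01 Å for C9-O4 and 2.01 Å for C1-O4 at the transition state. On the new carbon-carbon bond: the forecast of 2.10 Å for C1-C5 came out 0.15 Å too long, which counts as a hit. On the ester bond: the forecast of 1.90 Å for C1-O4 came out 0.11 Å too short, which counts as a hit.

Distances are one measure, and bond orders are another. A word on terms: by bond order is meant the Wiberg bond order in the IAO basis, by charge the IAO charge, at B3LYP-D3(BJ)/def2-SVP on the data set's geometries. How far has each bond come? The calculation finds that C1-C5 has made 50% of its change in bond order at the transition state, that C9-O4 has made 32% of its change in bond order, and that C1-O4 has made 69% of its change in bond order. For the ring closure at oxygen, C1-C5 is further along than C9-O4 at the transition state, and C1-O4 is further along than C9-O4 at the transition state. On the acyl carbon's two bonds: the blind forecast that C1-O4 would be further along than C1-C5 at the transition state has the numbers leaning in its favour: they put C1-O4 ahead, though not by enough on every measure for a firm call. The alkene bond appears as C5-C9 with a bond order of 1.29 at the transition state. Where does the oxygen stand in charge while it sits between two carbons? The calculation puts -0.54 e on O4 and 0.45 e on C1. As for where the transition state lies between the two sides, the saddle point is central.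

Now you can ask about energies, and you need the convention: the level is B3LYP-D3/TZVP in the gas phase and the energies are given in electronic energy, unless something else is named; a barrier is counted from the reactant as the data set optimised it on its own. The RGD1 data set gives the energies, at B3LYP-D3/TZVP; ours, on the set's geometries, are the bond orders and charges, at B3LYP-D3(BJ)/def2-SVP; the set assigned the saddle point to this reaction with a trained classifier, and it reports no path followed from it at a DFT level. How high is the climb? The calculation gives a barrier in electronic energy at B3LYP-D3/TZVP in the gas phase (above the reactant as the data set optimised it on its own) that comes to 75.8 kcal/mol. On that height: the blind forecast of 60.0 kcal/mol for the barrier in electronic energy at B3LYP-D3/TZVP in the gas phase (above the reactant as the data set optimised it on its own) came out 15.8 kcal/mol too low. How do the two sides compare? The calculation gives a reaction energy of 27.7 kcal/mol in electronic energy at B3LYP-D3/TZVP in the gas phase (between the molecules of the two sides, each as the data set optimised it on its own). For the way back from the epoxy ketone, the calculation gives a reverse barrier of 48.1 kcal/mol in electronic energy at B3LYP-D3/TZVP in the gas phase (above the product as the data set optimised it on its own).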